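How far along its path does the saddle point of this step lie, and where does that place it among steps of its class?

Start with the bonds that change, between the labelled atoms of the reaction as drawn: `CC(C)/[CH:3]=[S+:1]/[O-:7].C[C:8](C1CC1)=[CH2:5]>>CC(C)[C@H:3]1[S:1][O:7][C@:8](C)(C2CC2)[CH2:5]1`. The step drawn here, read from left to right, is a 1,3-dipolar cycloaddition of a sulfine (a thiocarbonyl oxide) to an alkene.

Two bonds form here: C3-C5 is one new bond, and O7-C8 is the other. No bond breaks outright. C3-S1 drops to a single bond, and C5-C8 drops to a single bond.

Now take each molecule in turn and see what stands at those atoms. The sulfine is `CC(C)/[CH:3]=[S+:1]/[O-:7]`. Its carbon C3 is double-bonded to S1, and S1 is also bonded to O7. As drawn, S1 carries a formal positive charge and O7 a formal negative charge. C3 holds one hydrogen and an isopropyl group, and the branching carbon of that group stands right next to C3.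

The alkene is `[CH2:5]=[C:8](C)C1CC1`, with its double bond between C5 and C8. C5 is a methylene end, with two hydrogens and no other group. C8 carries both substituents of the alkene: a methyl group and a cyclopropyl group. One carbon of the three-membered ring is bonded directly to C8.

The product is `CC(C)[C@@H:3]1[CH2:5][C@@:8](C)(C2CC2)[O:7][S:1]1`, and it has a five-membered ring. Read round from C3, the ring runs through S1, O7, C8 and C5, and closes back at C3. It holds one sulfur, one oxygen and three carbons. The formal charges of the sulfine are gone in this structure. C3 keeps its hydrogen and its isopropyl group, C8 keeps its methyl and cyclopropyl groups, and the three-membered ring stands intact as a substituent. C5 is now a methylene group between C3 and C8. Both C3 and C8 are stereocentres as drawn.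

Read across the arrow, the carbon of the sulfine is joined to the methylene end of the alkene, and the oxygen of the sulfine is joined to the alkene carbon that bears the two substituents. At the saddle point the reacting atoms form a ring of five atoms, and the shape of this transition state is endo.

A bond's progress is the share made of its change in Wiberg bond order from end to end of the path; the energies, electronic, in the gas phase, at B3LYP-D3(BJ)/def2-SVP, count from the complex of the two partners. The barrier comes to 14.6 kcal/mol, the reaction energy to -35.2 kcal/mol. The saddle point has C3-C5 at 2.17 Å (bond order 0.40) and O7-C8 at 2.39 Å (bond order 0.21). At the saddle point the two forming bonds have come 31% of their way on the mean; its class, 299 steps computed alike, has a median of 37%, with eight of ten from 33% to 39%: this step lies under the lower end of that span. These steps split at their median reaction energy, -30.6 kcal/mol: the more downhill half has its saddle points at a median of 36%, the other half at 38%: in this class the bonds have come less far at the saddle points of the more downhill steps; this step is of the more downhill half. Three classes computed alike, in the order of their median reaction energies, each with that median and with the median of how far the bonds have come at its saddle points: 145 steps of the kind a 1,3-dipolar cycloaddition of an azide to an alkyne: -66.6 kcal/mol, 22%; this step's own class, 299 steps: -30.6 kcal/mol, 37%; 509 steps of the kind a Cope rearrangement: -2.0 kcal/mol, 49%. A next step of this step's class has 4 points to allow for around the class's median: eight of ten or more of its steps keep within that; less far the more downhill that next step is. Oxidised sulfur needs a larger basis than def2-SVP. With the geometries unchanged, a better level, ωB97M-V/def2-TZVP, gives this step a barrier of 21.5 kcal/mol and a reaction energy of -30.7 kcal/mol. At ωB97M-V/def2-TZVP the median reaction energy for this step's class would be about -27 kcal/mol in place of -30.6 kcal/mol.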